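Question: which bonds does this step change, between which atoms, and what does the calculation give for it?

Answer: On the left, `C/[CH:3]=[N+:8](/C)[O-:5]` has a methyl group and one hydrogen on C3, and a methyl group and the oxygen O5 on N8. C3 and N8 share a double bond, N8 carries a formal positive charge and O5 a formal negative charge. Its partner `N#CC[N:9]=[CH2:7]` has a cyanomethyl group on N9, and N9 is double-bonded to C7, a methylene end. On the right stands `C[C@@H:3]1[N:8](C)[O:5][CH2:7][N:9]1CC#N`. As drawn, from left to right, this step is a 1,3-dipolar cycloaddition of a nitrone to an imine. The product is one five-membered ring of two carbon atoms, two nitrogen atoms and one oxygen atom. C3-N9 forms and O5-C7 forms, and each of these two new bonds joins one molecule to the other. C3-N8 drops to a single bond, and N9-C7 drops to a single bond. No atom leaves. The formal charges on N8 and O5 are gone. C3 now bears two nitrogen atoms, N8 and N9, and is a stereocentre, drawn in one configuration. C7 is now a ring methylene group between O5 and N9.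

By reaction energy is meant the difference between the separate, relaxed molecules of the two sides; one set of geometries, optimised at B3LYP-D3(BJ)/def2-SVP, serves both levels; electronic energies in the gas phase are used throughout. This step's reaction energy is -17.2 kcal/mol at B3LYP/def2-SVP and -24.8 kcal/mol at B3LYP-D3(BJ)/def2-SVP; that is a shift of -7.6 kcal/mol. Within the class, over 73 counted steps, the same change of level shifts the reaction energy by -7.5 kcal/mol in the median, by -8.5 kcal/mol to -6.2 kcal/mol in eight of ten; this step, one of those counted, lies inside that span. For a further step of this class, the estimate of the reaction energy at B3LYP-D3(BJ)/def2-SVP is the value at B3LYP/def2-SVP less 7.5 kcal/mol, give or take 1.3 kcal/mol, that span's farthest reach from its median; such a margin covers the move from one level to the other and says nothing of the error left at the second. This step by the rule: -17.2 kcal/mol less 7.5 kcal/mol comes to -24.7 kcal/mol; the value computed at B3LYP-D3(BJ)/def2-SVP is -24.8 kcal/mol; 0.1 kcal/mol apart, inside the margin.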